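At the reactant end of the path lies an open chain, and the step as drawn reads `COC/[CH:6]=[CH:3]\[CH2:5][N:9]=[N+:8]=[N-:2]>>COC[C@H:6]([CH:3]=[CH2:5])[N:2]=[N+:8]=[N-:9]`. C5 is a methylene carbon that carries the azide group through N9, N8 stands in the middle of the three nitrogens, and N2 is the terminal one. C5 is joined to C3, C3 is double-bonded to C6, and C6 bears the methoxymethyl group, drawn cis to C5 across that double bond. In the drawing N8 carries the formal positive charge on both sides, while the formal negative charge sits on N2 on the left and on N9 on the right. The step drawn here, read from left to right, is a [3,3]-sigmatropic shift of an allylic azide (Winstein rearrangement).

The atoms that take part lie in one line along the chain: N2, N8, N9, C5, C3, C6. The two ends of that line meet: N2-C6 forms, and N9-C5 breaks. C5-C3 rises to a double bond and C3-C6 drops to a single bond. On the right C6 carries the azide group and the methoxymethyl group, and C3 and C5 make up a vinyl group. C6 is a stereocentre on the right, drawn with one definite configuration. No bond of the methoxymethyl group changes in the drawing. C3 keeps its one hydrogen, and C5 is a methylene carbon on the left and a terminal methylene carbon on the right.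

Energies and bond orders now enter. The setting, unless another is named: electronic energy, B3LYP-D3(BJ)/def2-SVP, the gas phase, with a barrier measured from the minimum at the reactant end of the path. Charges are IAO charges and bond orders are Wiberg bond orders in the IAO basis. The two bonds to follow along the path are N2-C6 and N9-C5.

Where do N2, C6, N9 and C5 stand on the climb? The point at 24% of the stretch of the path in which the bonds change has an electronic energy at B3LYP-D3(BJ)/def2-SVP in the gas phase of 17.6 kcal/mol above the minimum at the reactant end of the path, with 2.36 Å for N2-C6 (bond order 0.13), 1.73 Å for N9-C5 (0.71).

How high is the top of the path? The calculation finds a barrier of 24.2 kcal/mol at B3LYP-D3(BJ)/def2-SVP in the gas phase, in electronic energy, above the minimum at the reactant end of the path. Right beside it stands a barrier of 26.5 kcal/mol at ωB97M-V/def2-TZVP//B3LYP-D3(BJ)/def2-SVP in the gas phase, in electronic energy, above the minimum at the reactant end of the path.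

Where does the transition state lie? Early or late is judged here by the bond orders: on average the two forming and breaking bonds have come 49% of their way at the transition state (early under 40%, late over 60%), which makes it central; the place on the way, in per cent of the stretch, is a second measure. As the second measure, 49% of the stretch of the path in which the bonds change lies before the transition state.

The two bonds to read once more are N2-C6 and N9-C5. The point at 50% of the stretch of the path in which the bonds change has an electronic energy at B3LYP-D3(BJ)/def2-SVP in the gas phase of 24.1 kcal/mol above the minimum at the reactant end of the path, with 2.08 Å for N2-C6 (bond order 0.37), 2.09 Å for N9-C5 (0.37).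

The path goes on beyond the point at 50% of that stretch: the energy there is still 22.2 kcal/mol above the minimum at the product end of the path. For the whole step, the calculation gives a reaction energy of 1.9 kcal/mol at B3LYP-D3(BJ)/def2-SVP in the gas phase, in electronic energy, between the minima at the two ends of the path.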